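We put the reaction on the board as drawn: `NC/C=[N:8]/[H].[N:5]#[N:7]>>NC/C=[N:8]\[N:5]=[N:7]/[H]`. Of the imine's nitrogen-hydrogen bond, the new bond from that hydrogen to dinitrogen and the new bond from the imine nitrogen to dinitrogen, which has come furthest at the transition state?

We have an imine of aminoacetaldehyde, `NC/C=[N:8]/[H]`, and dinitrogen, `[N:5]#[N:7]`; the product is `NC/C=[N:8]\[N:5]=[N:7]/[H]`, a chain of three nitrogen atoms on the imine carbon. N7-H8 forms, N5-N8 forms and N8-H8 breaks, and the reacting atoms make a ring of four atoms at the transition state. For the imine and dinitrogen, where the path begins, the two partners lie side by side in one complex.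

Reactant end of the path, transition state, product end: in that order, the Wiberg orders (IAO basis, at B3LYP-D3(BJ)/def2-SVP) of the bonds that change: N7-H8 0.00, 0.63, 0.87; N5-N8 0.00, 0.56, 1.03; N8-H8 0.92, 0.27, 0.04; N5-N7 3.00, 2.36, 1.96. N8 is the imine nitrogen, double-bonded to the carbon next to the aminomethyl group, H8 is the hydrogen it holds in the drawing, and N5 is the dinitrogen atom that bonds to N8; among the bonds that form or break the one furthest along at the transition state is N8-H8, which breaks, at 74% of its change in bond order; the one least far along is N5-N8, which forms, at 54%. A synchronicity of 1 would mean that the bonds that form or break (N7-H8, N5-N8 and N8-H8) have all gone through the same share of their change in bond order at the transition state; it is 0.91, and the bonds that only change their order are not counted in it.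

Atom by atom, the IAO charge, at B3LYP-D3(BJ)/def2-SVP, in e at the reactant end of the path, the transition state, the product end: H8 0.24, 0.24, 0.21; N8 -0.44, -0.34, -0.24; N5 0.00, 0.00, -0.03; N7 0.01, -0.12, -0.21. N7 is the dinitrogen atom at the outer end of the product's chain, the one that holds the former H8 there, with N5 as its neighbour; the largest shift toward negative charge among the named atoms on the way to the transition state is N7's: 0.13 e. By the transition state about half of the shift in charge on the named atoms has taken place. Added up over the changing bonds that end at one atom, the Wiberg orders at the reactant end of the path, at the transition state and at the product end come to: N7 (N7-H8 and N5-N7): 3.00, 2.99, 2.83, at the transition state neither lowest nor highest by as much as 0.10.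

For this four-atom ring of H8, N8, N5 and N7 the calculation gives a barrier in electronic energy above the separated molecules at ωB97M-V/def2-TZVP//B3LYP-D3(BJ)/def2-SVP in the gas phase that comes to 94.1 kcal/mol.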